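Which groups sit on the reacting atoms? The drawing settles that: `C=C[N:2]=[N+:8]=[N-:1].COC(OC)[C:7](C)=[CH2:6]>>C=C[N:2]1[N:8]=[N:1][CH2:6][C@:7]1(C)C(OC)OC`. In the azide, N2 carries a vinyl group, N8 is the central nitrogen with the formal positive charge, and N1 is the terminal nitrogen with the formal negative charge. In the alkene, C6 is a methylene end, while C7 carries a methyl group and a carbon bearing two methoxy groups. Two bonds form, N2-C7 and N1-C6, and the product holds a ring of five atoms: N2, N8, N1, C6 and C7. N2-N8 drops to a single bond, and C7-C6 drops to a single bond.

The step drawn here, read from left to right, is a 1,3-dipolar cycloaddition of an azide to an alkene.

How high is the barrier of this step? And what does one figure depend on: where does the count start, which method supplies the energy, and which medium surrounds the molecules? The terms come first: the level is ωB97M-V/def2-TZVP//B3LYP-D3(BJ)/def2-SVP in the gas phase, the energies are given in electronic energy and a barrier is counted from the separated molecules, unless something else is named. The saddle point then stands at a barrier that comes to 18.9 kcal/mol in electronic energy above the separated molecules at ωB97M-V/def2-TZVP//B3LYP-D3(BJ)/def2-SVP in the gas phase.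

Must the count start from the separated molecules? The two partners also form a complex, and the step then starts from a minimum of its own: the calculation finds a barrier that comes to 22.8 kcal/mol in electronic energy above the complex of the two partners at ωB97M-V/def2-TZVP//B3LYP-D3(BJ)/def2-SVP in the gas phase. And how far apart do the two zeros lie?

Counted from the complex of the two partners the barrier in electronic energy at B3LYP-D3(BJ)/def2-SVP in the gas phase is 5.6 kcal/mol higher than counted from the separated molecules. One caution: in a basis of this size each partner borrows the other's basis functions once the two are close, which lowers the complex and the transition state by a few kcal/mol against the separated molecules (basis-set superposition).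

That leaves the method. If the structures stay fixed and only the energy evaluation changes, what becomes of the same saddle point? Keeping the structures of the saddle point and of the minima on both sides as B3LYP-D3(BJ)/def2-SVP gave them, the barrier in electronic energy above the separated molecules in the gas phase is 11.6 kcal/mol at B3LYP-D3(BJ)/def2-SVP, 10.3 kcal/mol at B3LYP-D3(BJ)/6-31G(d), 16.1 kcal/mol at PBE0-D3(BJ)/def2-TZVP, 20.9 kcal/mol at ωB97X-D/def2-TZVP and 18.9 kcal/mol at ωB97M-V/def2-TZVP. How does each figure stand against the level that supplied the geometries? For the first comparison, in electronic energy in the gas phase, the change from B3LYP-D3(BJ)/def2-SVP to B3LYP-D3(BJ)/6-31G(d)//B3LYP-D3(BJ)/def2-SVP lowers the barrier, counted from the separated molecules, by 1.3 kcal/mol. For the second, in electronic energy in the gas phase, the change from B3LYP-D3(BJ)/def2-SVP to PBE0-D3(BJ)/def2-TZVP//B3LYP-D3(BJ)/def2-SVP raises the barrier, counted from the separated molecules, by 4.5 kcal/mol. For the third, in electronic energy in the gas phase, the change from B3LYP-D3(BJ)/def2-SVP to ωB97X-D/def2-TZVP//B3LYP-D3(BJ)/def2-SVP raises the barrier, counted from the separated molecules, by 9.3 kcal/mol.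

One assumption remains open, the empty space around the molecules. Does a surrounding continuum move the barrier? The calculation holds four such checks. In the first, going from the gas phase to a conductor-like polarizable continuum model of acetonitrile at B3LYP-D3(BJ)/def2-SVP, in electronic energy, raises the barrier, counted from the separated molecules, by 1.7 kcal/mol. In the second, going from the gas phase to the SMD (solvation model based on density) continuum model of acetonitrile at B3LYP-D3(BJ)/def2-SVP, in electronic energy, moves the barrier, counted from the separated molecules, by 0.1 kcal/mol: the two values count as about the same. In the third, going from the gas phase to a conductor-like polarizable continuum model of toluene at B3LYP-D3(BJ)/def2-SVP, in electronic energy, moves the barrier, counted from the separated molecules, by 0.9 kcal/mol: the two values count as about the same. In the fourth, going from the gas phase to the SMD (solvation model based on density) continuum model of toluene at B3LYP-D3(BJ)/def2-SVP, in electronic energy, moves the barrier, counted from the separated molecules, by 0.7 kcal/mol: the two values count as about the same.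

Where, then, does the step lead? The step carries a reaction energy of -23.2 kcal/mol in electronic energy between the minima at the two ends of the path at B3LYP-D3(BJ)/def2-SVP in the gas phase. The path shows a reaction energy of -26.5 kcal/mol in electronic energy between the minima at the two ends of the path at ωB97M-V/def2-TZVP//B3LYP-D3(BJ)/def2-SVP in the gas phase.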